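What does a chain of four atoms have to give up in order to fold onto itself? The forecaster thought first of a conjugated chain collapsing into two fused three-membered rings. The structures show what was given to it. The reactant `C/[CH:9]=[C:8](/N)[N:3]=[C:2](N)N` has a chain running from C9 through C8 and N3 to C2. In the product `C[CH:9]1[N:3]2[C:2](N)(N)[C:8]21N` a bond C2-C8 forms and a bond C9-N3 forms, and the two small rings share the edge between C8 and N3. C8-C9 drops to a single bond, and C2-N3 drops to a single bond as well. C2 carries two amino groups, C8 carries one, and C9 carries the methyl group.

The forecaster reasoned that such a closure would destroy the whole conjugated system of the chain. It reasoned that the amino groups would stabilise the open chain and should find nothing to conjugate with in the product. The methyl group was thought to be a spectator. The forecaster concluded that the reaction would be strongly endothermic and that the barrier should be very high. It inferred that the transition state should then look like the product, with the chain sharply folded. The forecaster argued that C2-C8 would form more readily, since C2 was mistakenly thought to be pushed toward a pyramidal shape by its two amino groups, whose conjugation in fact favours a planar guanidine carbon, and since C8 was thought to be the central carbon of the chain. It therefore expected C2-C8 to be the shorter contact at the transition state and expected C9-N3 to be somewhat longer.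

What has to be known before any of this can be weighed? To begin with, whether the saddle point is a genuine one. The optimised structure, in which the reacting atoms form a ring of four atoms, has a single imaginary frequency of 553i cm-1, and the path has a single stage.

How close have the two carbon atoms come? The carbon-carbon contact shows a C2-C8 distance of 1.59 Å at the transition state. The forecast of 1.90 Å for C2-C8 came out 0.31 Å too long. For scale, the finished bond has a C2-C8 distance of 1.48 Å at the product end of the path.

And the carbon-nitrogen contact? The calculation finds a C9-N3 distance of 2.21 Å at the transition state. On that distance, the forecast of 2.10 Å for C9-N3 came out 0.11 Å too short, which counts as a hit. The closed ring ends with a C9-N3 distance of 1.50 Å at the product end of the path.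

Distances alone do not tell how much bonding there is, and a second measure is needed. A word on definitions: the charges are IAO charges and the bond orders are of Wiberg's kind, in the IAO basis, at B3LYP-D3(BJ)/def2-SVP. By this measure C2-C8 has made 78% of its change in bond order at the transition state, and C9-N3 has made 47% of its change in bond order. The comparison is direct: the bond order of C2-C8 at the transition state, 0.73, is larger than that of C9-N3, 0.46. The two bonds of the old chain stand at a C8-C9 bond order of 1.27 at the transition state and a C2-N3 bond order of 1.13. How evenly do the changes run? The answer is a synchronicity of 0.75 at the transition state, and on average the two forming bonds stand at 62% of their change in bond order at the transition state. Regarding the place of the saddle point on the path, the blind forecast that the transition state would be late holds: this is a late transition state.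

Do the atoms change their charge on the way? C9 starts with a charge of -0.24 e on C9 at the reactant end of the path and has a charge of -0.02 e on C9 at the transition state. N3 goes from a charge of -0.42 e on N3 at the reactant end of the path to a charge of -0.46 e on N3 at the transition state.

What remains is the energy, and that question needs a convention: what follows is electronic energy at ωB97M-V/def2-TZVP on geometries from B3LYP-D3(BJ)/def2-SVP in the gas phase wherever nothing else is named, with each barrier counted from the minimum at the reactant end of the path. Where does the product lie? The two ends of the path are separated by a reaction energy in electronic energy between the minima at the two ends of the path at ωB97M-V/def2-TZVP//B3LYP-D3(BJ)/def2-SVP in the gas phase that comes to 47.5 kcal/mol. How high is the climb to the saddle point? The computed path has a barrier of 86.0 kcal/mol in electronic energy above the minimum at the reactant end of the path at ωB97M-V/def2-TZVP//B3LYP-D3(BJ)/def2-SVP in the gas phase. Against this height, the blind forecast of 62.0 kcal/mol for the barrier in electronic energy above the minimum at the reactant end of the path at ωB97M-V/def2-TZVP//B3LYP-D3(BJ)/def2-SVP in the gas phase came out 24.0 kcal/mol too low.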